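Bonds to make in `Cl[C:7]#[N+:5][O-:6].CC[C:8](C(C)(C)C)=[O:9]>>CC[C@:8]1(C(C)(C)C)[O:6][N:5]=[C:7](Cl)[O:9]1`: C7-O9 and O6-C8. The step drawn here, read from left to right, is a 1,3-dipolar cycloaddition of a nitrile oxide to a carbonyl group. Partner A is `[O-:6][N+:5]#[C:7]Cl`, which bears N5, O6 and C7, and partner B is `CC[C:8](=[O:9])C(C)(C)C`, which bears C8 and O9.

Reading the drawing: N5 sits between C7 and O6, carrying the formal plus charge, and O6 carries the formal minus charge. C7 bears chlorine. C8 bears an ethyl group and a tert-butyl group, and O9 is doubly bonded to it. The drawn product has a ring of five atoms. Nothing is drawn as breaking outright. O9-C8 drops to a single bond, and C7-N5 drops to a double bond.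

Open questions for myself. How long are the new contacts at the saddle point? Has one of them come further than the other? What does it cost to bend each partner into shape? Which partner gives electrons? How high is the climb, and where does the step end?

Geometry goes first. At the saddle point the reacting atoms form a ring of five atoms. The optimised structure has lengths of 1.96 Å for C7-O9 and 2.25 Å for O6-C8 at the transition state. For comparison, the finished ring has C7-O9 measuring 1.34 Å at the product end of the path and O6-C8 measuring 1.45 Å.

Next, how far the bonding has moved. By bond order is meant the Wiberg bond order in the IAO basis, by charge the IAO charge, at B3LYP-D3(BJ)/def2-SVP. The new contacts stand at C7-O9 with a bond order of 0.29 at the transition state and O6-C8 with a bond order of 0.24. Among the bonds the partners bring along, the same structure has C7-N5 with a bond order of 2.08, O9-C8 with a bond order of 1.55 and O6-N5 with a bond order of 1.32.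

Which of the two new bonds has come further? C7-O9 and O6-C8 are about equally far along at the transition state. The two forming bonds have made 27% of their change in bond order on average at the transition state.

Where does that put the saddle point between the two ends? The saddle point is early, and the path runs in one stage.

Now the energies. Unless something else is named, barriers are counted from the complex of the two partners and given in electronic energy, in the gas phase, at ωB97M-V/def2-TZVP//B3LYP-D3(BJ)/def2-SVP.

Bending cost comes next, and it is quoted at its own level: the electronic distortion energy of partner A at B3LYP-D3(BJ)/def2-SVP in the gas phase, 20.5 kcal/mol, is larger than that of partner B, 5.1 kcal/mol. Set against it is an electronic interaction energy of -20.0 kcal/mol between the two distorted partners at the transition state at B3LYP-D3(BJ)/def2-SVP in the gas phase.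

On the electrons, the saddle point shows a net charge of 0.00 e on partner A at the transition state and a net charge of 0.00 e on partner B at the transition state. For the frontier orbitals, the gap from the HOMO of partner B to the LUMO of partner A at B3LYP-D3(BJ)/def2-SVP, 6.3 eV, is smaller than the gap from the HOMO of partner A to the LUMO of partner B at B3LYP-D3(BJ)/def2-SVP, 6.8 eV.

And the climb itself? The calculation gives a barrier of 15.0 kcal/mol at ωB97M-V/def2-TZVP//B3LYP-D3(BJ)/def2-SVP in the gas phase, in electronic energy, above the complex of the two partners.

Where does the step end? The far end of the path comes out with a -42.5 kcal/mol reaction energy at ωB97M-V/def2-TZVP//B3LYP-D3(BJ)/def2-SVP in the gas phase, in electronic energy, between the minima at the two ends of the path.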